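In `N#C/[CH:9]=[CH:6]/[CH:4]=[CH2:1].CC(C)[CH:2]=[O:5]>>CC(C)[C@@H:2]1[C@@H:9](C#N)[CH:6]=[CH:4][CH2:1][O:5]1` the new bonds to be made are C9-C2 and C1-O5, while C9-C6, C4-C1 and C2-O5 each drop to a single bond and C6-C4 rises to a double bond. As drawn, from left to right, this step is a hetero-Diels-Alder reaction of a diene with a heterodienophile. The diene is `[CH2:1]=[CH:4]/[CH:6]=[CH:9]/C#N`, an open chain of four carbons that runs C1, C4, C6, C9, with double bonds drawn between C1 and C4 and between C6 and C9. C1 is a terminal methylene carrying two hydrogens. C4 and C6, the inner carbons, carry one hydrogen each and are joined by the drawn single bond. C9, at the other end, carries one hydrogen and the cyano group, and the double bond at C9 is drawn trans, with the cyano group and C4 on opposite sides. The heterodienophile is `CC(C)[CH:2]=[O:5]`, an aldehyde. Its carbonyl carbon C2 carries one hydrogen and an isopropyl group, and its oxygen O5 carries no other substituent. The labels pair the ends: the cyano-bearing C9 meets the carbonyl carbon C2, and the methylene end C1 meets the oxygen O5. At the saddle point the reacting atoms form a ring of six atoms, and the transition state is exo. The product `CC(C)[C@H:2]1[O:5][CH2:1][CH:4]=[CH:6][C@@H:9]1C#N` has a six-membered ring of five carbons and one oxygen, closed through the two new bonds. Its ring double bond now lies between C6 and C4, C2 bears the isopropyl group, and C9 bears the cyano group; both are stereocentres with a defined drawn configuration. The geometries come from B3LYP-D3(BJ)/def2-SVP; the barriers, electronic energies in the gas phase, count from the separated molecules. The barrier of this step: 21.3 kcal/mol at B3LYP-D3(BJ)/def2-SVP; 25.0 kcal/mol at B3LYP-D3(BJ)/def2-TZVP; the move, +3.7 kcal/mol. The 638 steps of its class computed alike show +3.9 kcal/mol in the median for that change, eight of ten between +3.0 kcal/mol and +4.9 kcal/mol: this step lies inside that span. In eight of ten or more of these steps the class's median, added to the barrier at B3LYP-D3(BJ)/def2-SVP, gave the barrier at B3LYP-D3(BJ)/def2-TZVP to within 1.0 kcal/mol: on a next step of the class computed alike allow for that much. For this step too the sum came within the allowance: 25.2 kcal/mol, 0.2 kcal/mol from its barrier at B3LYP-D3(BJ)/def2-TZVP.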